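I start from the drawing the forecaster saw: `COCc1cc[c:3](-[c:9]2[n:4][o:8][c:5](=O)[o:2]2)cn1>>COCc1cc[c:3]([N:4]=[C:9]=[O:2])cn1.O=[C:5]=[O:8]`. The forecaster reasoned that N4-O8 should be the weakest bond in the reactant and should lead the motion.

As drawn, from left to right, this step is a loss of carbon dioxide from a dioxazolone to an isocyanate (the Lossen type).

Before going further, I read the structures for myself. The reactant has a five-membered ring, made of C9, N4, O8, C5 and O2. C5 also carries an oxygen outside the ring. C3 belongs to a pyridine ring, and that pyridine ring also bears a methoxymethyl group. C3 is bonded to C9 on the left side of the arrow and to N4 on the right. So the aryl carbon changes partner. Bond by bond, I write it down. C3-N4 forms. C3-C9 breaks. N4-O8 breaks. C5-O2 breaks. C9-O2 rises to a double bond, and O8-C5 rises to a double bond. The isocyanate keeps N4, C9 and O2 in a row on C3. Carbon dioxide carries away C5, O8 and the oxygen outside the ring. I keep that map.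

Now the forecaster's road to a barrier. The forecaster pictured electron deficiency developing on N4 and pulling C3 across. The forecaster judged the pyridine ring to be electron-poor and C3 to be a reluctant migrating group. So the barrier should sit toward the upper end of what ring fragmentations of this kind require.

Then the geometry. The forecaster expected N4-O8 to be well broken at the transition state. C3-C9 should be only modestly lengthened, since the aryl shift should trail the ring opening. The forecaster reasoned that a clearly broken leading bond and a migration barely begun would place the transition state neither early nor late. The forecaster concluded that the transition state would be central.

I go to the calculation, and I take the height of the step to begin with. Barriers are counted from the minimum at the reactant end of the path; unless something else is named they are given in free energy (harmonic, 1 M), in the gas phase, at ωB97M-V/def2-TZVP//B3LYP-D3(BJ)/def2-SVP. The calculation gives a barrier of 40.0 kcal/mol in free energy (harmonic, 1 M) above the minimum at the reactant end of the path at ωB97M-V/def2-TZVP//B3LYP-D3(BJ)/def2-SVP in the gas phase. The blind forecast of 33.0 kcal/mol for the barrier in free energy (harmonic, 1 M) above the minimum at the reactant end of the path at ωB97M-V/def2-TZVP//B3LYP-D3(BJ)/def2-SVP in the gas phase came out 7.0 kcal/mol too low. Across the whole step I note a -47.2 kcal/mol reaction energy in free energy (harmonic, 1 M) between the minima at the two ends of the path at ωB97M-V/def2-TZVP//B3LYP-D3(BJ)/def2-SVP in the gas phase. The path runs in one stage, and its saddle point has a single imaginary frequency of 411i cm-1.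

Now the bonds, one at a time. I begin with the ring bond to nitrogen. The reactant has N4-O8 measuring 1.40 Å at the reactant end of the path. The saddle point has N4-O8 measuring 1.93 Å at the transition state. The forecast of 1.95 Å for N4-O8 came out 0.02 Å too long, which counts as a hit.

I move to the bond that ties the pyridine ring to the dioxazolone. The reactant has C3-C9 measuring 1.46 Å at the reactant end of the path. The optimised saddle point has C3-C9 measuring 1.52 Å at the transition state. The forecast of 1.62 Å for C3-C9 came out 0.10 Å too long, which counts as a hit.

Two bonds remain on my map. The ring opens at C5-O2 measuring 1.38 Å at the reactant end of the path, and the saddle point has C5-O2 measuring 2.13 Å at the transition state. The new bond to nitrogen appears in the saddle point with C3-N4 measuring 2.15 Å, and the path ends with C3-N4 measuring 1.39 Å at the product end of the path.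

What moves in the imaginary mode? N4-O8 makes up 43% of the stretching of the four forming and breaking bonds in the imaginary mode, and C5-O2 makes up 36% of the stretching of the four forming and breaking bonds in the imaginary mode. C3-N4 makes up 20% of the stretching of the four forming and breaking bonds in the imaginary mode, and C3-C9 makes up 1% of the stretching of the four forming and breaking bonds in the imaginary mode.

One question remains: where on the path does the saddle point stand? By bond order is meant the Wiberg bond order in the IAO basis, by charge the IAO charge, at B3LYP-D3(BJ)/def2-SVP. N4-O8 has covered 65% of the way to its product bond order at the transition state, and C5-O2 has covered 80% of the way to its product bond order. C3-C9 has covered 20% of the way to its product bond order, and C3-N4 has covered 15% of the way to its product bond order. The four forming and breaking bonds have made 45% of their change in bond order on average. The blind forecast that the transition state would be central holds: the transition state is central.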